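How far has the breaking bond stretched at the transition state of this step, and how high is the barrier to reach it?

The step is drawn as `CO[C@:3]1(C(C)(C)C)[CH:2]=[CH:7][C:6]1=O>>CO/[C:3](C(C)(C)C)=[CH:2]\[CH:7]=[C:6]=O`.

The step drawn here, read from left to right, is an electrocyclic ring opening of a cyclobutenone to a vinylketene.

The reactant holds a ring of four carbon atoms. C3 is the saturated ring atom: it carries a methoxy group and a tert-butyl group, and it is bonded to C2 and to the carbonyl carbon C6. C2 and C7 share the ring's double bond, and C7 is bonded to C6. One bond is drawn as breaking, C6-C3, and the ring opens there. In the drawn product, C2-C3 rises to a double bond, C6-C7 rises to a double bond, and C7-C2 drops to a single bond.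

Three questions are open. Does the path pass through an intermediate? How far have the breaking bond and its three neighbours moved at the saddle point? Does charge build up at either end of the breaking bond?

On the first question, the path has a single stage. The optimised structures have C6-C3 at 1.59 Å at the reactant end of the path and C6-C3 at 2.10 Å at the transition state.

For the bonding, the charges are IAO charges and the bond orders are of Wiberg's kind, in the IAO basis, at B3LYP-D3(BJ)/def2-SVP. At the saddle point, C6-C3 has made 59% of its change in bond order at the transition state, which leaves a bond order of 0.40 for C6-C3. The three neighbouring changes stand at a bond order of 1.36 for C6-C7, a bond order of 1.27 for C2-C3 and a bond order of 1.40 for C7-C2. This is a central transition state.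

Now the two ends of the breaking bond. The substituted end has a charge of 0.17 e on C3 at the reactant end of the path and a charge of 0.15 e on C3 at the transition state. The carbonyl end has a charge of 0.34 e on C6 at the reactant end of the path and a charge of 0.36 e on C6 at the transition state.

What does reaching this saddle point cost? Here, barriers are counted from the minimum at the reactant end of the path; unless something else is named they are given in electronic energy, in the gas phase, at M06-2X/def2-TZVP//B3LYP-D3(BJ)/def2-SVP. On the geometries optimised at B3LYP-D3(BJ)/def2-SVP, the saddle point's and those of the minima on both sides, the barrier in electronic energy above the minimum at the reactant end of the path in the gas phase comes to 31.9 kcal/mol at B3LYP-D3(BJ)/def2-SVP, 32.2 kcal/mol at B3LYP-D3(BJ)/6-31G(d), 30.9 kcal/mol at B3LYP-D3(BJ)/def2-TZVP, 36.6 kcal/mol at ωB97X-D/6-311+G(d,p) and 35.1 kcal/mol at M06-2X/def2-TZVP.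

Does a continuum medium move the barrier? Going from the gas phase to the SMD (solvation model based on density) continuum model of acetonitrile at B3LYP-D3(BJ)/def2-SVP, in electronic energy, raises the barrier, counted from the reactant at its lowest located minimum, by 1.1 kcal/mol. For the other medium, going from the gas phase to the SMD (solvation model based on density) continuum model of toluene at B3LYP-D3(BJ)/def2-SVP, in electronic energy, moves the barrier, counted from the reactant at its lowest located minimum, by 0.7 kcal/mol, which counts as about the same.

Where does the step end? The two ends of the path are separated by a reaction energy in electronic energy between the minima at the two ends of the path at M06-2X/def2-TZVP//B3LYP-D3(BJ)/def2-SVP in the gas phase that comes to -5.9 kcal/mol.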